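`C1CC1[N+:1](=[CH2:2])[O-:8].C[C:3](C)=[CH:4][N+](=O)[O-]`

Take the bonds that have to be made, C2-C4 and O8-C3, and find them in this reaction: `C1CC1[N+:1](=[CH2:2])[O-:8].C[C:3](C)=[CH:4][N+](=O)[O-]>>C[C:3]1(C)[O:8][N:1](C2CC2)[CH2:2][C@@H:4]1[N+](=O)[O-]`.

Start with the left-hand side of the arrow. What do you see on N1 in the nitrone `[CH2:2]=[N+:1]([O-:8])C1CC1`? Three things: the cyclopropyl ring, O8 with its negative formal charge, and C2, a methylene end joined to N1 by a double bond. N1 itself carries the positive formal charge. And the alkene `C[C:3](C)=[CH:4][N+](=O)[O-]`? C3 and C4 share the double bond, two methyl groups stand on C3, and the nitro group stands on C4.

The step drawn here, read from left to right, is a 1,3-dipolar cycloaddition of a nitrone to an alkene.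

Now count with me. C2-N1 drops to a single bond, and C4-C3 drops to a single bond. O8 ends up bonded to C3 and C2 to C4, so a ring of five atoms closes through O8, N1, C2, C4 and C3. You can see that ring in the product `C[C:3]1(C)[O:8][N:1](C2CC2)[CH2:2][C@@H:4]1[N+](=O)[O-]`, with the cyclopropyl ring on N1 and the nitro group on C4. The path you follow here is the endo one.

Two matters stay open for now: the place of the transition state on the path, and the order in which the two new bonds change. With the drawing in your head, you can walk along the path. Two conventions come with the walk: unless the sentence names something else, read every energy as electronic energy at B3LYP-D3(BJ)/def2-SVP in the gas phase and every barrier as measured from the complex of the two partners. Also, by bond order is meant the Wiberg bond order in the IAO basis, by charge the IAO charge.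

Keep your eye on C2-C4 and O8-C3: at 27% of the stretch of the path in which the bonds change, the electronic energy at B3LYP-D3(BJ)/def2-SVP in the gas phase is 9.5 kcal/mol above the complex of the two partners, with C2-C4 at 2.50 Å (bond order 0.12), O8-C3 at 2.26 Å (0.16).

Where does the transition state lie? The transition state lies at 54% of the stretch of the path in which the bonds change.

How high is it? The calculation gives a barrier of 14.7 kcal/mol at B3LYP-D3(BJ)/def2-SVP in the gas phase, in electronic energy, above the complex of the two partners. Beside it stands a barrier of 16.9 kcal/mol at ωB97M-V/def2-TZVP//B3LYP-D3(BJ)/def2-SVP in the gas phase, in electronic energy, above the complex of the two partners.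

How far have the forming bonds come at that saddle point? At the transition state the two forming bonds stand, on average, at 42% of their change in bond order; under 40% counts as early and over 60% as late, so it is central; the per cent of the stretch measures something else, the place on the way.

Do O8-C3 and C2-C4 change together, or one after the other? Along the path O8-C3 and C2-C4 change together. For the two bonds themselves, O8-C3 has made half of its change by 58% of the stretch of the path in which the bonds change, and C2-C4 has made half of its change by 60% of that stretch.

Look again at C2-C4 and O8-C3: at 75% of the stretch of the path in which the bonds change, the electronic energy at B3LYP-D3(BJ)/def2-SVP in the gas phase is 7.3 kcal/mol above the complex of the two partners, with C2-C4 at 1.85 Å (bond order 0.72), O8-C3 at 1.78 Å (0.66).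

At 75% of that stretch the path is not yet at its end: the energy there lies 27.2 kcal/mol above the minimum at the product end of the path. The step as a whole comes out with a -19.9 kcal/mol reaction energy at B3LYP-D3(BJ)/def2-SVP in the gas phase, in electronic energy, between the minima at the two ends of the path.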